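In the reactant `C[C:7](=O)[NH:8]/[CH:6]=[C:3](/C)N` an acetyl group hangs on the nitrogen N8 through its carbonyl carbon C7. N8 also carries a hydrogen and is joined to C6, a carbon with one hydrogen, and C6 is drawn with a double bond to C3. C3 bears a methyl group and a free amino group. In the product `[H]/[N:8]=[CH:6]\[C:3](C)(N)[C:7](C)=O` the acetyl group sits on C3, which now has four substituents and no hydrogen, while N8 keeps its hydrogen.

Read as bond changes, the step is an acyl shift. C7-C3 forms. N8-C7 breaks. N8-C6 rises to a double bond, and C3-C6 drops to a single bond. The reacting atoms N8, C6, C3 and C7 form a ring of four atoms at the transition state.

The forecaster reasoned, mistakenly, that the amino group would push electron density through the double bond and make C3 nucleophilic; an amino group on C3 in fact pushes that density onto the far carbon, C6. On that mistaken premise it reasoned that C3 should add to the carbonyl carbon, so that the new carbon-carbon bond would be made while C7 went toward a tetrahedral arrangement. The nitrogen was expected to leave C7 only afterwards. From this the forecaster inferred that the path would run in two stages, with a flat region expected between the two events. The forecaster pictured the transition state where the carbon-carbon bond would be largely made and the nitrogen-carbon bond would start to stretch, and it judged that this would be a central position. On the energy, the forecaster argued that the four-membered arrangement and the sacrificed amide stabilisation would cost a good deal, but that the product should be only moderately less stable than the reactant.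

Two conventions are needed for following the path. For the energies, barriers are counted from the minimum at the reactant end of the path; unless something else is named they are given in electronic energy, in the gas phase, at B3LYP-D3(BJ)/def2-SVP. For the bonds, by bond order is meant the Wiberg bond order in the IAO basis.

What matters at the reactant end of the path is where C7 stands relative to its two partners, N8 and C3. There, 1% into the stretch of the path in which the bonds change, the electronic energy at B3LYP-D3(BJ)/def2-SVP in the gas phase stands at 16.0 kcal/mol above the minimum at the reactant end of the path; C7-C3 is 2.84 Å long (bond order 0.02), N8-C7 is 1.42 Å long (1.05).

The next thing to locate is the top of the profile. In the calculation, the transition state comes at 66% of the stretch of the path in which the bonds change. The climb to it comes out as a 69.5 kcal/mol barrier in electronic energy above the minimum at the reactant end of the path at B3LYP-D3(BJ)/def2-SVP in the gas phase. A single-point energy on the same geometries yields a 70.6 kcal/mol barrier in electronic energy above the minimum at the reactant end of the path at ωB97M-V/def2-TZVP//B3LYP-D3(BJ)/def2-SVP in the gas phase. On the height of this climb, the blind forecast of 33.0 kcal/mol for the barrier in electronic energy above the minimum at the reactant end of the path at B3LYP-D3(BJ)/def2-SVP in the gas phase lies 36.5 kcal/mol under the calculated value. The blind forecast that the transition state would be central holds: judged by how far the bond changes have come, the transition state is central.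

Beyond the top, the question is again to which partner the acetyl carbon belongs. On the product side of the saddle point, 76% into the stretch of the path in which the bonds change, the electronic energy at B3LYP-D3(BJ)/def2-SVP in the gas phase stands at 65.3 kcal/mol above the minimum at the reactant end of the path; C7-C3 is 2.14 Å long (bond order 0.35), N8-C7 is 2.50 Å long (0.15).

How are the two bond changes spaced along the stretch? For the breaking bond, N8-C7 is half changed at 46% of the stretch of the path in which the bonds change, and for the forming one, C7-C3 is half changed at 81% of that stretch. As to their sequence, the blind forecast that C7-C3 would change before N8-C7 along the path does not hold: along the path C7-C3 lags behind N8-C7. Regarding the number of stages, the forecast that the path would run in two stages does not hold: along the path the bonds change in one stage.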